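The cyanomethyl member, as drawn: `[CH:6]#[N+:9][CH2-:1].N#CC[CH:4]=[CH2:7]>>N#CC[C@@H:4]1[CH2:1][N:9]=[CH:6][CH2:7]1`. The benzyl member, as drawn: `[CH:6]#[N+:9][CH2-:1].c1ccc(C[CH:4]=[CH2:7])cc1>>c1ccc(C[C@@H:4]2[CH2:1][N:9]=[CH:6][CH2:7]2)cc1`.

The two reactions drawn here belong to one class: read from left to right, each is a 1,3-dipolar cycloaddition of a nitrile ylide to an alkene.

One change separates the two structures: the group on C4 of the alkene is cyanomethyl in the cyanomethyl member and benzyl in the benzyl member. Both groups start with a methylene carbon bonded to C4; that carbon then carries a cyano group in the cyanomethyl member and a phenyl ring in the benzyl member. C4 is one of the two alkene carbons and gains a bond: the changed group sits directly on a reacting atom. Everything else is shared. The ylide is the same molecule in both: a terminal carbon C6 bearing one hydrogen, triple-bonded to the positively charged N9, which carries the negatively charged methylene C1. The alkene is a terminal one, with C7 as its unsubstituted end. Two bonds form in each reaction: C6-C7 and C1-C4. Nothing is drawn as breaking; C7-C4 drops to a single bond, and the carbon-nitrogen triple bond of the ylide becomes a double bond. Each product is a five-membered cyclic imine. Going round its ring one meets C1, N9, C6, C7 and C4, with the group still on C4, now a stereocentre.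

Each structure is optimised at B3LYP-D3(BJ)/def2-SVP, and the harmonic frequencies are computed on it at the same level; the zero of both barriers is the separated molecules; the numbers compared are barriers at B3LYP-D3(BJ)/def2-SVP in the gas phase; which barrier is the lower is said only for gaps over 1.0 kcal/mol; the free energies are for 298.15 K, each molecule taken as an ideal gas at 1 atm; from two separated molecules a barrier in free energy also counts the free motion that is lost when the two move as one at the saddle point, which the electronic energy leaves out. In electronic energy, the cyanomethyl member has a barrier of 3.2 kcal/mol and the benzyl member one of 5.8 kcal/mol; the gap is 2.6 kcal/mol, and the lower barrier is the cyanomethyl member's. The cyanomethyl member's barrier stands at 16.2 kcal/mol and the benzyl member's at 18.6 kcal/mol in free energy: the two lie 2.4 kcal/mol apart, and the cyanomethyl member has the lower barrier. From electronic energy to free energy the cyanomethyl member's barrier moves by +13.0 kcal/mol and the benzyl member's by +12.8 kcal/mol; the benzyl member's barrier less the cyanomethyl member's makes a gap of +2.6 kcal/mol before the change and of +2.4 kcal/mol after, a move of 0.2 kcal/mol. With 84 pairs of 96 reactions of this class counted, barriers move by 13.1 kcal/mol in the median, gaps by 0.3 kcal/mol, each taken without its sign; in eight of ten pairs the gap moves by 0.7 kcal/mol at most; 57 of the pairs have a gap that is called in electronic energy: in free energy the order is kept in 55 of these, turned round in none and too close to call in 2; this pair is one of those counted. For a further pair of this class, carry the gap over from electronic energy to free energy unchanged and allow 0.7 kcal/mol, which covers eight cases of ten; a single barrier is another matter: its median move, 13.1 kcal/mol, is at least twice the gap's, 0.3 kcal/mol; these numbers are on the change of the kind of energy alone, not on how true the harmonic treatment is. Worked on this pair: a move of 0.2 kcal/mol, within the allowance of 0.7 kcal/mol; and the order stands: the lower barrier is the cyanomethyl member's in electronic energy and in free energy.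

How often such an estimate holds was counted on some computed cases of the class; for further cases it may hold less often.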